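`O=[S@:9]1[CH2:5][C:2](c2c(F)c(F)c(F)c(F)c2F)=[CH:6][CH2:3][O:4]1`

Exam question: when the six-membered ring of the reactant gives up sulfur dioxide, where along the path does the transition state lie, and how high is the barrier?

Two bonds have to be broken, C5-S9 and C3-O4, and no bond has to be made between atoms that stand unbonded in the reactant. The reaction as drawn is `O=[S@:9]1[CH2:5][C:2](c2c(F)c(F)c(F)c(F)c2F)=[CH:6][CH2:3][O:4]1>>O=[S:9]=[O:4].Fc1c(F)c(F)c([C:2](=[CH2:5])[CH:6]=[CH2:3])c(F)c1F`. As drawn, from left to right, this step is a retro-hetero-Diels-Alder loss of sulfur dioxide from a sultine to a diene.

The ring of the reactant runs S9, C5, C2, C6, C3, O4 and back to S9, six atoms in all. S9 carries a second oxygen outside the ring, C2 carries the pentafluorophenyl group, and C2 and C6 share the one carbon-carbon double bond of the ring. C5 and C3 are the two methylene carbons, C5 bonded to S9 and C3 bonded to O4. Comparing the two sides as drawn, C5-C2 rises to a double bond, C6-C3 rises to a double bond, C2-C6 drops to a single bond and O4-S9 rises to a double bond. S9 goes off with both oxygens as sulfur dioxide, and the four carbons C5, C2, C6 and C3 remain as a diene with the pentafluorophenyl group on C2.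

Where the transition state comes and what the barrier costs have to come from the calculation. The level is B3LYP-D3(BJ)/def2-SVP in the gas phase and the energies are given in electronic energy, unless something else is named; a barrier is counted from the minimum at the reactant end of the path. This step's numbers are for its exo transition state, which lies above the endo one. For the bonds, the charges are IAO charges and the bond orders are of Wiberg's kind, in the IAO basis.

The two bonds to watch are C5-S9 and C3-O4. 1% into the stretch of the path in which the bonds change, the electronic energy at B3LYP-D3(BJ)/def2-SVP in the gas phase stands at 3.1 kcal/mol above the minimum at the reactant end of the path; C5-S9 is 2.01 Å long (bond order 0.74), C3-O4 is 1.47 Å long (0.90).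

Where on the path does the transition state lie? The transition state comes at 40% of the stretch of the path in which the bonds change. And how do the bond changes place it? Judged by how far the bond changes have come, the transition state is central. How high does the energy stand there? The calculation gives a 19.4 kcal/mol barrier in electronic energy above the minimum at the reactant end of the path at B3LYP-D3(BJ)/def2-SVP in the gas phase. Beside that stands a 24.3 kcal/mol barrier in electronic energy above the minimum at the reactant end of the path at ωB97M-V/def2-TZVP//B3LYP-D3(BJ)/def2-SVP in the gas phase. The path has a single stage.

On the other side of the transition state, C5-S9 and C3-O4 are again the bonds to read. 73% into the stretch of the path in which the bonds change, the electronic energy at B3LYP-D3(BJ)/def2-SVP in the gas phase stands at 13.1 kcal/mol above the minimum at the reactant end of the path; C5-S9 is 2.57 Å long (bond order 0.16), C3-O4 is 2.42 Å long (0.09). At 73% of that stretch the path is not yet at its end: the energy there lies 6.5 kcal/mol above the minimum at the product end of the path. The step comes to a reaction energy of 6.6 kcal/mol in electronic energy between the minima at the two ends of the path at B3LYP-D3(BJ)/def2-SVP in the gas phase.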